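A: Start with what is drawn. The reactant `O/[N:8]=[N:4]/[CH:5]=[CH:7]\O` is an open chain of four reacting atoms, N8, N4, C5 and C7. N8 bears a hydroxy group and is doubly bonded to N4. C7 bears the other hydroxy group and is doubly bonded to C5. N4 and C5 are joined by a single bond in the middle.

B: And the product?

A: The product `O[N:8]1[N:4]=[CH:5][CH:7]1O` is a four-membered ring. The two chain ends are joined, so each hydroxy group sits on an atom of the ring.

B: Then go through the bonds.

A: C7-N8 forms. C7-C5 drops to a single bond. C5-N4 rises to a double bond. N8-N4 drops to a single bond. Nothing breaks.

B: What would one say of this from the structures alone?

A: The forecaster reasoned that closing an open conjugated chain to a small ring should be costly. It reasoned that conjugation would be given up, and that the product should lie above the reactant. The forecaster thought the two hydroxy groups could push electron density onto the very atoms that must bond, which would add lone-pair repulsion between them. It thought that some polarity in the new bond might ease the closure, but it expected the barrier to stay large.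

B: And the position of the saddle point?

A: The forecaster argued that a product above the reactant should give a late transition state. It expected a single stage, since it pictured only one bond-forming event coupled to the shift of the double bonds.

B: Now the calculation. State the conventions.

A: On energies, barriers are counted from the minimum at the reactant end of the path; unless something else is named they are given in electronic energy, in the gas phase, at B3LYP-D3(BJ)/def2-SVP. On bonding, the bond orders are of Wiberg's kind, in the IAO basis.

B: Follow the chain ends, then. Where do C7 and N8 stand near the top?

A: Looking at the gap between the two hydroxy-bearing atoms, at 50% of the stretch of the path in which the bonds change the electronic energy at B3LYP-D3(BJ)/def2-SVP in the gas phase is 50.0 kcal/mol above the minimum at the reactant end of the path, with C7-N8 at 2.05 Å (bond order 0.48).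

B: Where exactly is the saddle point?

A: Right next to that: the transition state comes at 52% of the stretch of the path in which the bonds change. As to its position, the blind forecast that the transition state would be late does not hold: judged by how far the bond changes have come, the transition state is central.

B: How high is the top?

A: The path crests with a 50.1 kcal/mol barrier in electronic energy above the minimum at the reactant end of the path at B3LYP-D3(BJ)/def2-SVP in the gas phase. A second functional on the same geometries yields a 47.7 kcal/mol barrier in electronic energy above the minimum at the reactant end of the path at ωB97M-V/def2-TZVP//B3LYP-D3(BJ)/def2-SVP in the gas phase.

B: Against the number named in advance?

A: The blind forecast of 38.0 kcal/mol for the barrier in electronic energy above the minimum at the reactant end of the path at B3LYP-D3(BJ)/def2-SVP in the gas phase came out 12.1 kcal/mol too low.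

B: Is there any second event on the way?

A: Concerning the shape of the path, the blind forecast that the path would run in one stage holds: the path has a single stage.

B: Then look at the ring end. What is the state of the new bond when the bond changes are almost done?

A: With the ring closing, at 98% of the stretch of the path in which the bonds change the electronic energy at B3LYP-D3(BJ)/def2-SVP in the gas phase is 35.9 kcal/mol above the minimum at the reactant end of the path, with C7-N8 at 1.63 Å (bond order 0.85).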